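How high is the barrier of the step `c1ccc([C:2]2=[CH:3]C[CH:7]=[CH:5]2)cc1.FC(F)[CH:4]=[O:9]>>FC(F)[C@@H:4]1[C@H:7]2C[C@H:3]([C:2](c3ccccc3)=[CH:5]2)[O:9]1`, and on what does that number depend?

Two bonds have to be made: C7-C4 forms and C3-O9 forms. Three drawn double bonds change as well: C4-O9 drops to a single bond, C2-C3 drops to a single bond and C7-C5 drops to a single bond, while C5-C2 rises to a double bond. In the five-membered ring of the first reactant, C3 and C7 are the two ends of the diene. A methylene carbon links them on one side, and C2 and C5 link them on the other. The phenyl group stands on C2, next to C3. In the aldehyde, C4 carries the difluoromethyl group and O9 is the oxygen. In the product, C7, C4, O9, C3, C2 and C5 make up a six-membered ring, and the methylene carbon bridges C3 and C7. The saddle point on the way there has the reacting atoms in a ring of six atoms and is endo.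

As drawn, from left to right, this step is a hetero-Diels-Alder reaction of a diene with a heterodienophile.

Three questions are open. How high does the saddle point stand? From which starting point is that height counted? What becomes of the number at other levels on the same geometries?

Energies are given in electronic energy at ωB97M-V/def2-TZVP//B3LYP-D3(BJ)/def2-SVP in the gas phase and a barrier is counted from the separated molecules, unless something else is named. The calculation gives a 12.0 kcal/mol barrier above the separated molecules, in electronic energy at ωB97M-V/def2-TZVP//B3LYP-D3(BJ)/def2-SVP in the gas phase.

Two partners offer two starting points, the separated molecules and the complex that they form. From the complex, the same saddle point carries an 18.5 kcal/mol barrier above the complex of the two partners, in electronic energy at ωB97M-V/def2-TZVP//B3LYP-D3(BJ)/def2-SVP in the gas phase. How far apart do the two starting points lie at the level of the geometries?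

Counted from the complex of the two partners the barrier in electronic energy at B3LYP-D3(BJ)/def2-SVP in the gas phase is 9.2 kcal/mol higher than counted from the separated molecules. One caution: in a basis of this size each partner borrows the other's basis functions once the two are close, which lowers the complex and the transition state by a few kcal/mol against the separated molecules (basis-set superposition).

Now the level of theory, with the geometries held fixed. On the geometries optimised at B3LYP-D3(BJ)/def2-SVP, the saddle point's and those of the minima on both sides, the barrier in electronic energy above the separated molecules in the gas phase comes to 8.1 kcal/mol at B3LYP-D3(BJ)/def2-SVP, 8.7 kcal/mol at M06-2X/6-31G(d), 8.5 kcal/mol at PBE0-D3(BJ)/def2-TZVP, 12.4 kcal/mol at ωB97X-D/6-311+G(d,p) and 12.0 kcal/mol at ωB97M-V/def2-TZVP. Each of these values can also be read as a shift against the level of the geometries. With B3LYP-D3(BJ)/def2-SVP as the reference, M06-2X/6-31G(d)//B3LYP-D3(BJ)/def2-SVP moves the barrier, counted from the separated molecules, by no more than 0.6 kcal/mol, in electronic energy in the gas phase: the two values count as about the same. Next in the row, with B3LYP-D3(BJ)/def2-SVP as the reference, PBE0-D3(BJ)/def2-TZVP//B3LYP-D3(BJ)/def2-SVP moves the barrier, counted from the separated molecules, by no more than 0.4 kcal/mol, in electronic energy in the gas phase: the two values count as about the same. Then, with B3LYP-D3(BJ)/def2-SVP as the reference, ωB97X-D/6-311+G(d,p)//B3LYP-D3(BJ)/def2-SVP gives a barrier, counted from the separated molecules, that is 4.3 kcal/mol higher, in electronic energy in the gas phase.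

Where does the step lead? The step has a reaction energy of -14.0 kcal/mol between the minima at the two ends of the path, in electronic energy at ωB97M-V/def2-TZVP//B3LYP-D3(BJ)/def2-SVP in the gas phase. A second computed value is a reaction energy of -9.8 kcal/mol between the minima at the two ends of the path, in electronic energy at B3LYP-D3(BJ)/def2-SVP in the gas phase.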